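Student: What happens when the hydroxyl hydrogen in `[H]/[N:1]=[C:9](\[NH:2][OH:4])[C:5](C)=O` moves over to the acyl carbon, and how high is the climb?

Tutor: Let us begin where a forecaster began who saw only the drawn structures. The forecaster reasoned that the products, acetaldehyde and a partner with a formal positive charge on N1 and a formal negative charge on O4, would be costly to make with nothing around to steady the separated charges. From such a costly step the forecaster inferred that the transition state should be late. It reasoned that the cyclic route for the hydrogen would be a tight one and would add to the cost. The forecaster thought that the acyl carbon would take up the hydrogen readily, and that the lone pair on the imine nitrogen would push toward the triple bond. Even so, the forecaster judged that breaking a carbon-carbon single bond while separating charge would demand a high barrier. For the geometry it expected a stretched carbon-carbon bond and a lengthened bond between oxygen and hydrogen.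

Now read the labelled reaction, `[H]/[N:1]=[C:9](/[C:5](C)=O)[NH:2][OH:4]>>C[CH:5]=O.[NH+:1]#[C:9][NH:2][O-:4]`. O4-H4 breaks, C5-H4 forms and C9-C5 breaks, so `C[CH:5]=O` leaves and `[NH+:1]#[C:9][NH:2][O-:4]` stays behind. H4, O4, N2, C9 and C5 are the reacting atoms, and at the transition state they make a ring of five.

Take the geometry of that ring next. The carbon-carbon bond starts with C9-C5 measuring 1.53 Å at the reactant end of the path, and the optimised saddle point has C9-C5 measuring 2.14 Å at the transition state. The forecast of 2.10 Å for C9-C5 came out 0.04 Å too short, which counts as a hit. The hydroxyl bond begins with O4-H4 measuring 0.98 Å at the reactant end of the path, and the calculation finds O4-H4 measuring 1.42 Å at the transition state. On this second length, the forecast of 1.30 Å for O4-H4 came out 0.12 Å too short, which counts as a hit. The new bond to carbon shows C5-H4 measuring 1.25 Å, against C5-H4 measuring 1.12 Å at the product end of the path. The vibration that carries the molecule over the top has a single imaginary frequency of 832i cm-1; within it O4-H4 makes up 58% of the stretching of the three forming and breaking bonds in the imaginary mode, while C9-C5 makes up 5% of the stretching of the three forming and breaking bonds in the imaginary mode.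

How far have the bonds come? A word on the bookkeeping: bond orders are Wiberg bond orders in the IAO basis and charges are IAO charges, at B3LYP-D3(BJ)/def2-SVP. Bond by bond, C9-C5 has made 70% of its change in bond order at the transition state, and O4-H4 has made 64% of its change in bond order. For the new bond, C5-H4 has made 65% of its change in bond order. Across the set, on average the three forming and breaking bonds stand at 66% of their change in bond order, and along the path the bonds change in one stage. As to the place of the saddle point on the path, the blind forecast that the transition state would be late holds: this is a late transition state.

That leaves the energy. The convention comes before any value: energies are given in electronic energy at ωB97M-V/def2-TZVP//B3LYP-D3(BJ)/def2-SVP in the gas phase, unless something else is named, and a barrier is counted from the minimum at the reactant end of the path. The two ends of the path are separated by a reaction energy of 50.2 kcal/mol in electronic energy between the minima at the two ends of the path at ωB97M-V/def2-TZVP//B3LYP-D3(BJ)/def2-SVP in the gas phase. For the climb to the five-membered saddle point the computed result is a barrier of 79.0 kcal/mol in electronic energy above the minimum at the reactant end of the path at ωB97M-V/def2-TZVP//B3LYP-D3(BJ)/def2-SVP in the gas phase. Set against that number, the blind forecast of 50.0 kcal/mol for the barrier in electronic energy above the minimum at the reactant end of the path at ωB97M-V/def2-TZVP//B3LYP-D3(BJ)/def2-SVP in the gas phase came out 29.0 kcal/mol too low.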